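`O[C:9](O)=[O:1].C/[CH:2]=[CH:5]\[OH:3]`

The ring of atoms in which the bonds change runs through C9, O1, H3, O3, C5 and C2 and back to C9: six atoms at the saddle point. The partners are carbonic acid, `[O:1]=[C:9](O)O`, and the enol `C/[CH:2]=[CH:5]\[OH:3]`. In this step H3 moves from O3 to O1, and C2 bonds to the central carbon of the acid, C9. That means C9-C2 forms, O1-H3 forms and O3-H3 breaks. Then C2-C5 drops to a single bond, C5-O3 rises to a double bond and C9-O1 drops to a single bond. The product, `C[CH:2]([CH:5]=[O:3])[C:9](O)(O)[OH:1]`, is an aldehyde in which C2 carries a methyl group and C9, and C9 now has three hydroxyl groups.

When I read a computed barrier, I want its level attached. How high is the barrier for this step, and how far does the number differ from one level to another? The saddle point and the minima on both sides were optimised at B3LYP-D3(BJ)/def2-SVP, and each other level here is a single point on those geometries. The level is B3LYP-D3(BJ)/def2-SVP in the gas phase and the energies are given in electronic energy, unless something else is named; a barrier is counted from the separated molecules. For the geometry's own level, the calculation puts this step at a barrier of 22.6 kcal/mol in electronic energy above the separated molecules at B3LYP-D3(BJ)/def2-SVP in the gas phase.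

Next comes B3LYP/def2-SVP, which gives a barrier of 28.8 kcal/mol in electronic energy above the separated molecules at B3LYP/def2-SVP//B3LYP-D3(BJ)/def2-SVP in the gas phase. At B3LYP-D3(BJ)/def2-SVP, in electronic energy, the D3(BJ) dispersion term lowers the barrier, counted from the separated molecules, by 6.2 kcal/mol.

What does a level with another functional and another basis set give? The single point at M06-2X/def2-TZVP comes to a barrier of 28.6 kcal/mol in electronic energy above the separated molecules at M06-2X/def2-TZVP//B3LYP-D3(BJ)/def2-SVP in the gas phase. In electronic energy in the gas phase, the change from B3LYP-D3(BJ)/def2-SVP to M06-2X/def2-TZVP//B3LYP-D3(BJ)/def2-SVP raises the barrier, counted from the separated molecules, by 6.0 kcal/mol.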